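The bonds to be made and broken carry their labels in this reaction, `CO/[CH:7]=[CH:4]/[CH2:5][B:3](OC)OC.[CH2:8]=[O:9]>>CO[C@@H:7]([CH:4]=[CH2:5])[CH2:8][O:9][B:3](OC)OC`: C7-C8 and B3-O9 are the ones to make, C5-B3 the one to break.

As drawn, from left to right, this step is an allylboration of an aldehyde.

The boron compound is a chain of three carbons, C7, C4 and C5, with a double bond between C7 and C4 and a single bond between C4 and C5. C7 carries a methoxy group and one hydrogen. C5 is a methylene carbon bonded to B3, and B3 carries two methoxy groups. The other molecule is formaldehyde, with C8 doubly bonded to O9 and two hydrogens on C8. The new carbon-carbon bond therefore starts at the methoxy-bearing end of the chain, the end remote from boron. C7-C4 drops to a single bond, C4-C5 rises to a double bond, and O9-C8 drops to a single bond. At the saddle point the reacting atoms form a ring of six atoms, in a boat shape. In the product C7 is a stereocentre bearing the methoxy group, a hydrogen, C8 and a vinyl group made of C4 and C5, while O9 links C8 to B3, which now bears three oxygens.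

B3LYP-D3(BJ)/def2-SVP, gas phase, for energies, geometries and harmonic frequencies alike; in this class two molecules meet at the saddle point, and both barriers count from the separated molecules. The energy that vibrations keep at absolute zero, the zero-point energy, differs between starting point and saddle point: that difference is added to the electronic barrier. This step has an electronic barrier of 5.0 kcal/mol; with zero-point energy it stands at 7.5 kcal/mol: a correction of +2.5 kcal/mol. 56 steps counted for the class: a median correction of +1.9 kcal/mol, four in five between +1.4 kcal/mol and +2.4 kcal/mol; this step's correction lies over that range. A margin of 0.5 kcal/mol around the electronic barrier plus 1.9 kcal/mol took in at least four in five of these steps: keep it for a further step. Applied here the rule yields 6.9 kcal/mol, the calculation 7.5 kcal/mol; that leaves 0.6 kcal/mol, which is outside the margin.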